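Two bonds have to be made in `O=[N+]([O-])c1cccc([N:9]=[N+:4]=[N-:6])c1.C[C:8]#[C:7]Br>>C[c:8]1[n:6][n:4][n:9](-c2cccc([N+](=O)[O-])c2)[c:7]1Br`, N9-C7 and N6-C8, and none has to be broken. As drawn, from left to right, this step is a 1,3-dipolar cycloaddition of an azide to an alkyne. The azide is `O=[N+]([O-])c1cccc([N:9]=[N+:4]=[N-:6])c1`, a benzene ring with the azide chain on one carbon and a nitro group on the carbon meta to it. Its three nitrogens form the chain N9, N4, N6: N9 is bonded to the ring carbon, N4 is the central atom with the formal positive charge, and N6 is the end atom with the formal negative charge. The alkyne is `C[C:8]#[C:7]Br`, in which C7 bears the bromine atom, C8 bears the methyl group, and a triple bond joins the two carbons. Neither C7 nor C8 bears a hydrogen. The new bond N9-C7 joins the aryl-bearing nitrogen to the bromine-bearing carbon, and the new bond N6-C8 joins the end nitrogen to the methyl-bearing carbon. The product is `C[c:8]1[n:6][n:4][n:9](-c2cccc([N+](=O)[O-])c2)[c:7]1Br`, a triazole, whose five-membered ring consists of C7, C8, N6, N4 and N9. C7-C8, a triple bond in the alkyne, is a ring bond in the product, and N4-N6, a bond of the azide chain, is a ring bond there too. Neither N4 nor N6 bears a formal charge in the drawn product. Barriers are heights above the separated molecules; nothing was optimised in a solvent model: the gas-phase geometries are kept, and the energy in such a model is computed on them as they are; the barriers told here are electronic energies, all at B3LYP-D3(BJ)/def2-SVP. This step has a barrier of 15.3 kcal/mol in the gas phase and one of 16.5 kcal/mol in a conductor-like polarizable continuum model of toluene; that makes a shift of +1.2 kcal/mol. Across the 486 steps counted in this class, the shift of the barrier has +1.1 kcal/mol as its median and +0.6 kcal/mol to +1.7 kcal/mol as the span of eight in ten; this step, itself counted, lies within that span. With a further step of the class in view, the estimate of the barrier in the conductor-like model of toluene is the value in the gas phase plus 1.1 kcal/mol, the margin being 0.6 kcal/mol, the span's greatest distance from the median; the margin tells how well the one medium's barrier can stand in for the other's, nothing on the continuum model's accuracy; at 0.6 kcal/mol the margin is over half of the median's 1.1 kcal/mol: the rule says which way the barrier shifts rather than how far. This step's barrier by the rule is 15.3 kcal/mol plus 1.1 kcal/mol, which is 16.4 kcal/mol; the calculation in the conductor-like model of toluene gives 16.5 kcal/mol, and that leaves 0.1 kcal/mol, inside the margin; without the 1.1 kcal/mol of the rule the gap is 1.2 kcal/mol.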